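`CC/[CH:6]=[N+:9](/C)[O-:1].FC(F)C[C:8]#[CH:4]>>CC[C@H:6]1[N:9](C)[O:1][C:8](CC(F)F)=[CH:4]1`

`C=C/[CH:6]=[N+:9](/C)[O-:1].FC(F)C[C:8]#[CH:4]>>C=C[C@@H:6]1[N:9](C)[O:1][C:8](CC(F)F)=[CH:4]1`

The two reactions shown share their class: either one, taken from left to right as drawn, is a 1,3-dipolar cycloaddition of a nitrone to an alkyne.

The single change between the two structures is the group on C6: the ethyl member has an ethyl group there, the vinyl member a vinyl group. Each left-hand side holds two separate molecules. One is the nitrone, with C6 doubly bonded to N9, a methyl group and a positive charge on N9, and a negative charge on O1. The other is the alkyne, the same in both reactions: C4 and C8 share a triple bond, C4 is the end carbon with its hydrogen, and C8 bears a difluoroethyl group. Each right-hand side holds one molecule, a five-membered ring of C6, N9, O1, C8 and C4. Two bonds stand there that the left-hand side lacks: C6-C4 and O1-C8. C6-N9 is a double bond on the left and a single bond on the right; C4-C8 is a triple bond on the left and a double bond on the right. The charges on N9 and O1 are gone. The changed group stands directly on C6, an atom whose bonds change, on both sides: on the left at the carbon end of the nitrone, on the right on the ring carbon between N9 and C4.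

In the solvent model no structure is relaxed again: reactants and products stand as optimised in the gas phase; for both members the reaction energy is taken between the separate, relaxed molecules of the two sides, right-hand side less left-hand side; lower means further towards the negative; at 1.0 kcal/mol or less apart, two reaction energies are too close to call; neither the kind of energy nor the level changes: each number is an electronic reaction energy at B3LYP-D3(BJ)/def2-SVP.

In the gas phase, -51.5 kcal/mol is computed as the reaction energy of the ethyl member, -44.6 kcal/mol as that of the vinyl member: the ethyl member is lower in reaction energy by 6.9 kcal/mol.

The ethyl member's reaction energy in a conductor-like polarizable continuum model of toluene amounts to -48.4 kcal/mol, the vinyl member's to -41.4 kcal/mol; the ethyl member's reaction energy is the lower of the two, by 7.0 kcal/mol.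

On paper, the vinyl member's reaction forwards and the ethyl member's backwards add up to an exchange, whose energy is the vinyl member's reaction energy less the ethyl member's.

The shifts from the gas phase to the conductor-like model of toluene are +3.1 kcal/mol (the ethyl member) and +3.2 kcal/mol (the vinyl member); that takes the difference from +6.9 kcal/mol to +7.0 kcal/mol: a change of 0.1 kcal/mol.

From 307 reactions of this class 301 pairs were formed and counted: the median sizes are 2.9 kcal/mol for the shift of a reaction energy and 0.2 kcal/mol for the change of a difference; in eight pairs out of ten the change stays at 0.5 kcal/mol or less; of 193 pairs with a lower member in the gas phase, that member is still the lower in the conductor-like model of toluene in 183, the other one in none, and the call is too close in 10; that count includes this pair.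

If a further pair from the class is to be judged, the difference in the gas phase is kept as the estimate in the conductor-like model of toluene, with 0.5 kcal/mol either way covering eight cases out of ten; in 183 of the 193 ranked pairs the lower member stays the same; the 0.2 kcal/mol of a difference compares with 2.9 kcal/mol for a reaction energy on its own: at least double; the 0.5 kcal/mol reflects how the differences scatter, not how accurate the continuum model is.

Held against that rule, this pair's difference changes by 0.1 kcal/mol, within the rule's 0.5 kcal/mol; the ranking is the same both times: the ethyl member lies lower in the gas phase and in the conductor-like model of toluene.

How often such an estimate holds was counted on some computed cases of the class; for further cases it may hold less often.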